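How far along its path does the saddle point of the step `C[Si](C)(C)C[C:5](C)=[O+:7][BH3-:9]>>C[Si](C)(C)C[C@@H:5](C)[O:7][BH2:9]` lie, and where does that place stand among the steps of its class?

One bond forms, H9-C5, and one bond breaks, B9-H9. C5-O7 drops to a single bond, and B9-O7 is drawn as a single bond on both sides of the arrow. As drawn, from left to right, this step is a hydride shift from boron to carbon in the Lewis adduct of a borane and a carbonyl compound.

The reactant is a ketone bound through its oxygen to a borane. O7 is the carbonyl oxygen: a double bond joins it to C5, a single bond joins it to B9, and it carries a formal positive charge. B9 carries the formal negative charge. Its three hydrogens are H9 and two others, and O7 is its one further neighbour. C5 has three neighbours: O7, a methyl group and a methylene group. That methylene group bears a trimethylsilyl group, which places the silicon atom two bonds away from C5 and gives it three methyl groups of its own. Neither C5 nor B9 bears any other substituent, and O7 has no neighbour beyond C5 and B9.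

Reading across the arrow, H9 moves from B9 to C5 within one molecule, and there is no second partner on either side. Reactant and product are therefore isomers. The four atoms H9, C5, O7 and B9 are the reacting atoms, and every other atom keeps its bonds as drawn.

In the product, C5 has four different neighbours: the former H9, O7, the methyl group and the methylene group. It is a stereocentre and is drawn with one defined configuration. O7 now has two single bonds, one to C5 and one to B9, and the drawing gives it no formal charge. B9 keeps its two other hydrogens and also has no formal charge, so the product is a neutral molecule with an alkoxy group on boron. The trimethylsilyl group and its methylene link stand on C5 in the product just as they do in the reactant.

Counted from the minimum at the reactant end of the path, the energies are electronic, at B3LYP-D3(BJ)/def2-SVP in the gas phase; how far a bond has come is measured by the share made of its change in Wiberg bond order from end to end of the path. This step's barrier is 17.1 kcal/mol and its reaction energy -26.0 kcal/mol. The saddle point in numbers: H9-C5 2.00 Å (bond order 0.08) and B9-H9 1.25 Å (bond order 0.84). At the saddle point the two forming and breaking bonds have come 10% of their way on the mean; its class, 180 steps computed alike, has a median of 11%, with eight of ten from 4% to 14%: this step lies inside that span. Cut in two at their median reaction energy, -37.6 kcal/mol, these steps part so: the more downhill half has its saddle points at a median of 12%, the other half at 9%: 3 points apart, the more downhill half the further along, but step by step the tie is weak (a correlation of -0.23 between reaction energy and progress; short of -0.50): in this class the two halves do not part clearly; this step is of the less downhill half. Its class beside two others computed alike, in the order of their median reaction energies; each gives that median and the median of how far the bonds have come at the saddle points: this step's class, 180 steps: -37.6 kcal/mol, 11%; a 1,3-dipolar cycloaddition of a sulfine (a thiocarbonyl oxide) to an alkene, 450 steps: -32.0 kcal/mol, 37%; an ester pyrolysis (syn elimination of an acid from a carboxylic or carbonic ester), 208 steps: +8.8 kcal/mol, 53%. A next step of this step's class has 7 points to allow for around the class's median: eight of ten or more of its steps keep within that. At the more reliable ωB97M-V/def2-TZVP the median reaction energy for the 1,3-dipolar cycloaddition of a sulfine to an alkene would be about -28 kcal/mol in place of -32.0 kcal/mol.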